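The question: which bonds change in the step `N#CC[C@@H:9]1[CH:7]=[CH:3][O:6]1>>N#CC/[CH:9]=[CH:7]/[CH:3]=[O:6]`, and what margin belongs on the calculated result for a further step of its class?

C9, one end of the bond that breaks, carries a hydrogen and a cyanomethyl group, a methylene joined to a cyano group. O6, the other end, is also joined to C3, and C3 and C7 each bear one hydrogen. As drawn, from left to right, this step is a four-electron ring opening of a 2H-oxete. The reactant is a four-membered ring of one oxygen and three carbons, with one carbon-carbon double bond in the ring; C9 is a stereocentre. The product is an open chain with no stereocentre: an aldehyde with C3 as its carbonyl carbon, and a trans double bond between C7 and C9, with the cyanomethyl group on C9. O6-C9 is lost, and the product side has no new connection between atoms. O6-C3 rises to a double bond, C7-C9 rises to a double bond, and C3-C7 drops to a single bond.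

By reaction energy is meant the difference between the reactant and the product, each at its lowest located minimum; the energies are electronic, in the gas phase; the geometries come from B3LYP-D3(BJ)/def2-SVP and stay the same at both levels. This step's reaction energy reads -27.3 kcal/mol at B3LYP-D3(BJ)/def2-SVP and -27.9 kcal/mol at B3LYP-D3(BJ)/def2-TZVP, a shift of -0.6 kcal/mol. For this class (319 counted steps), shifts run from -1.8 kcal/mol to -0.1 kcal/mol in eight cases of ten, with a median of -0.9 kcal/mol; among those counted, this step lies inside that span. As to a further step of the class, its reaction energy at B3LYP-D3(BJ)/def2-SVP less 0.9 kcal/mol stands for the one at B3LYP-D3(BJ)/def2-TZVP, allowing 0.9 kcal/mol (how far the span above reaches from its median); such a margin covers the move from one level to the other and says nothing of the error left at the second. On this step: -27.3 kcal/mol less 0.9 kcal/mol gives -28.2 kcal/mol, against -27.9 kcal/mol at B3LYP-D3(BJ)/def2-TZVP, 0.3 kcal/mol away, inside the margin.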